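Student: In this ring contraction, which bonds change, and how far has each of them come at the saddle point?

Tutor: Start with what is drawn, reactant on the left and product on the right: `[H]/N=[C:4]1\[C:5](=O)N[CH:2]=[C:3]1C>>C[C:3]([CH:2]1N[C:5]1=O)=[C:4]=N`. The reactant is a ring of five atoms. Going round it, the nitrogen with its hydrogen is joined to C2, C2 has a double bond to C3, C3 bears the methyl group and is joined to C4, C4 bears the imine nitrogen outside the ring, and C5 is the carbonyl carbon that leads back to the ring nitrogen. The product holds a ring of three atoms made of C2, the nitrogen and C5, with the carbonyl oxygen still on C5. From C2 hangs a chain in which C3 keeps its methyl group and C4 has a double bond on either side.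

Reading from one drawing to the other, the carbonyl carbon changes its neighbour. C5-C4 breaks. C5-C2 forms. C4-C3 rises to a double bond, and C3-C2 drops to a single bond. The four reacting carbons C2, C3, C4 and C5 form a ring of four atoms at the transition state.

How far has each of these bonds come at the three places on the path?

Reactant end of the path, transition state, product end: in that order, the Wiberg orders (IAO basis, at B3LYP-D3(BJ)/def2-SVP) of the bonds that change: C5-C2 0.01, 0.41, 0.92; C5-C4 0.91, 0.16, 0.00; C4-C3 1.06, 1.54, 1.70; C3-C2 1.71, 1.21, 1.00.

C5 sits between the bond it gives up and the bond it makes. Which of these two has come further at the saddle point? By the computed orders, of the bonds that form or break, C5-C4, which breaks, has come furthest at the transition state, 82% of its change in bond order, and C5-C2, which forms, least, 44%. The bond named there as breaking joins the carbonyl carbon to the imine carbon. The bond named as forming joins the same carbonyl carbon to the ring carbon next to nitrogen.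

Now the atoms themselves. Does the wandering carbonyl carbon, or any of its three partners, carry a different charge on the way?

In e, and in the order reactant end of the path, transition state, product end, the labelled atoms bear these IAO charges, at B3LYP-D3(BJ)/def2-SVP: C5 0.39, 0.38, 0.45; C4 0.11, 0.17, 0.21; C3 -0.06, -0.09, -0.15; C2 -0.04, -0.10, -0.08.

On the way up to the saddle point, no labelled atom's charge moves by as much as 0.10 e on the way to the transition state. That holds for the carbonyl carbon C5, with oxygen and nitrogen beside it, as for the imine carbon C4. As for the timing along the whole path, about half of the shift in charge on the labelled atoms is done by the transition state.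

What remains is the height of the climb. For this step the calculation gives a barrier of 97.8 kcal/mol in electronic energy above the minimum at the reactant end of the path at ωB97M-V/def2-TZVP//B3LYP-D3(BJ)/def2-SVP in the gas phase.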